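Trust nothing until the atoms have been read. The reaction as drawn, labels included, runs `CS(=O)(=O)[N:6]=[N+:4]=[N-:3].C/[CH:8]=[CH:1]\[N+](=O)[O-]>>CS(=O)(=O)[N:6]1[N:4]=[N:3][C@H:1]([N+](=O)[O-])[C@@H:8]1C`. Take the left-hand molecule first. Its three nitrogens form a chain, N6, N4, N3, and N6 carries the sulfonyl group, which bears a methyl group. N4 carries the positive formal charge and N3 the negative one. Now the right-hand molecule. C8 and C1 are joined by a double bond; C1 bears the nitro group and C8 a methyl group. On the product side the same atoms stand in a ring of five atoms, N6, N4, N3, C1, C8, closed by the link from C8 back to N6. Two bonds form, N6-C8 and N3-C1. C8-C1 drops to a single bond. N6-N4 drops to a single bond. N4-N3 is drawn double on both sides.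

As drawn, from left to right, this step is a 1,3-dipolar cycloaddition of an azide to an alkene.

The atoms to watch from here on are N6, C8, N3 and C1. Energies need a convention: unless something else is named, an energy here is an electronic energy at B3LYP-D3(BJ)/def2-SVP in the gas phase and a barrier is counted from the complex of the two partners. Likewise, bond orders are Wiberg bond orders in the IAO basis.

Take the two pairs of atoms that the drawing bonds, N6 with C8 and N3 with C1. What separates them at a point on the path? Once 27% of the stretch of the path in which the bonds change lies behind, the electronic energy at B3LYP-D3(BJ)/def2-SVP in the gas phase has come to 21.1 kcal/mol above the complex of the two partners; N6-C8 measures 2.27 Å (bond order 0.17), N3-C1 measures 2.36 Å (0.15).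

Where does the transition state lie on the stretch that carries N6-C8 and N3-C1? The transition state comes at 46% of the stretch of the path in which the bonds change. How high is that saddle point for N6-C8 and N3-C1? The calculation sets the climb at a 24.3 kcal/mol barrier at B3LYP-D3(BJ)/def2-SVP in the gas phase, in electronic energy, above the complex of the two partners. Beside it stands a 27.0 kcal/mol barrier at ωB97M-V/def2-TZVP//B3LYP-D3(BJ)/def2-SVP in the gas phase, in electronic energy, above the complex of the two partners. And how far have N6-C8, N3-C1 and the other changing bonds come at that point? Judged by how far the bond changes have come at the transition state, 37% on average (under 40% early, over 60% late), the transition state is early; the per cent of the stretch says where it lies on the way, which is another measure. Which of N6-C8 and N3-C1 has come further there? N6-C8 and N3-C1 are about equally far along at the transition state.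

What do N6-C8 and N3-C1 measure at the next point on the path? Once 50% of the stretch of the path in which the bonds change lies behind, the electronic energy at B3LYP-D3(BJ)/def2-SVP in the gas phase has come to 24.1 kcal/mol above the complex of the two partners; N6-C8 measures 2.06 Å (bond order 0.40), N3-C1 measures 2.09 Å (0.41). From the point at 50% of that stretch the energy has 36.9 kcal/mol yet to fall to the minimum at the product end of the path. The calculation finds a reaction energy of -12.8 kcal/mol at B3LYP-D3(BJ)/def2-SVP in the gas phase, in electronic energy, between the minima at the two ends of the path.

By what point on the stretch has each of N6-C8 and N3-C1 made the midway mark of its change? N6-C8 has made half of its change by 55% of the stretch of the path in which the bonds change, and N3-C1 has made half of its change by 56% of that stretch. Do N6-C8 and N3-C1 change together or one after the other? Along the path N6-C8 and N3-C1 change together. Along the path the bonds change in one stage.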